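How high is the barrier for `C/[N+:1]([CH2-:5])=[CH:3]/[C:2](C)=O.C/[CH:7]=[CH:9]\[N+](=O)[O-]>>C[N:1]1[CH2:5][C@H:9]([N+](=O)[O-])[C@H:7](C)[C@H:3]1[C:2](C)=O`, and what does its transition state look like?

On seeing the structures, the forecaster thought that the acetyl group on C3 would lower the charge there and leave the bare methylene end at C5 as the stronger nucleophile. Let us set that thought beside the drawing before going on.

As drawn, from left to right, this step is a 1,3-dipolar cycloaddition of an azomethine ylide to an alkene.

Partner A is `[CH2-:5]/[N+:1](C)=[CH:3]\[C:2](C)=O`, which bears N1, C2, C3 and C5, and partner B is `C/[CH:7]=[CH:9]\[N+](=O)[O-]`, which bears C7 and C9. Two bonds form, C3-C7 and C5-C9. C3 carries the acetyl group, C7 a methyl group and C9 the nitro group. The product as drawn holds a five-membered ring with one nitrogen in it.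

Now back to the forecaster's reasoning, step by step. The forecaster reasoned that the nitro group would pull density toward itself and make C7 the natural electrophilic site. It reasoned that C9 would be the poorer electrophile. The forecaster judged that pairing C5 with C9 would be a mismatch. The forecaster expected C3-C7 to be distinctly shorter than C5-C9 at the transition state because C7 would still accept density best. On the energy, the forecaster reasoned that a strongly activated alkene should ease the climb, and that the mismatch and the carbonyl on the ylide should raise it again. It expected an early transition state with both forming bonds still long.

Now to the calculation, and to the energy, since that was your first question. Unless something else is named, barriers are counted from the separated molecules and given in electronic energy, in the gas phase, at ωB97M-V/def2-TZVP//B3LYP-D3(BJ)/def2-SVP. One value for the climb is a barrier of 4.9 kcal/mol at B3LYP/6-31G(d)//B3LYP-D3(BJ)/def2-SVP in the gas phase, in electronic energy, above the separated molecules. The climb out of the complex is a barrier of 7.4 kcal/mol at ωB97M-V/def2-TZVP//B3LYP-D3(BJ)/def2-SVP in the gas phase, in electronic energy, above the complex of the two partners. For the step as a whole, the calculation arrives at a barrier of -1.5 kcal/mol at ωB97M-V/def2-TZVP//B3LYP-D3(BJ)/def2-SVP in the gas phase, in electronic energy, above the separated molecules. The blind forecast of 9.0 kcal/mol for the barrier in electronic energy above the separated molecules at ωB97M-V/def2-TZVP//B3LYP-D3(BJ)/def2-SVP in the gas phase proved 10.5 kcal/mol too high.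

The minus sign means that the saddle point lies below the separated molecules, which first bind to a complex 8.9 kcal/mol below them.

The far end of the path comes with a reaction energy of -60.3 kcal/mol at ωB97M-V/def2-TZVP//B3LYP-D3(BJ)/def2-SVP in the gas phase, in electronic energy, between the separate, relaxed molecules of the two sides.

Next, take what the two partners do to each other. Each has to change shape to reach the saddle point, and the electronic distortion energy of partner A at B3LYP-D3(BJ)/def2-SVP in the gas phase, 10.0 kcal/mol, and that of partner B, 10.4 kcal/mol, are about the same. Set beside these stands an electronic interaction energy of -25.9 kcal/mol between the two distorted partners at the transition state at B3LYP-D3(BJ)/def2-SVP in the gas phase. The frontier orbitals come next: the calculation places the HOMO of partner A at -5.2 eV at B3LYP-D3(BJ)/def2-SVP and the LUMO of partner B at -2.5 eV at B3LYP-D3(BJ)/def2-SVP. The gap from the HOMO of partner A to the LUMO of partner B at B3LYP-D3(BJ)/def2-SVP, 2.7 eV, is smaller than the gap from the HOMO of partner B to the LUMO of partner A at B3LYP-D3(BJ)/def2-SVP, 6.6 eV.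

Before we talk about charge and bonds, one convention. Charges are IAO charges and bond orders are Wiberg bond orders in the IAO basis, at B3LYP-D3(BJ)/def2-SVP. Does charge pass between the partners? Partner A has given up 0.25 e of charge at the transition state, and partner B has taken up 0.25 e of charge at the transition state.

Now for the geometry of the saddle point, one bond at a time. The optimised structure has C3-C7 at 2.25 Å at the transition state. The forecast of 2.20 Å for C3-C7 proved 0.05 Å too short, which counts as a hit.

The other new contact is C5-C9 at 2.39 Å. The forecast of 2.65 Å for C5-C9 proved 0.26 Å too long.

For scale, the finished ring has C3-C7 at 1.58 Å at the product end of the path and C5-C9 at 1.54 Å.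

That leaves your second question, the look of the transition state. As for the course of the step, the path runs in one stage. The saddle point carries a C3-C7 bond order of 0.36 at the transition state and a C5-C9 bond order of 0.25. Elsewhere in the skeleton we find a C7-C9 bond order of 1.45, a C5-N1 bond order of 1.44 and a C3-C2 bond order of 1.10. In terms of progress, C3-C7 has made 37% of its change in bond order, and C5-C9 has made 25% of its change in bond order. The two forming bonds have made 31% of their change in bond order on average. The calculation also assigns a synchronicity of 0.80 at the transition state. The blind forecast that the transition state would be early holds: the saddle point is early.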